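`Cl[C:7]([CH:4]=[CH2:2])=[CH2:3].O=C1C=CC(=O)[CH:9]=[C:8]1Cl`

I start with the ring. Six atoms carry the change, and I walk round them: C2, C4, C7, C3, C9, C8, and back to C2. I write the step out for the chloro member: `Cl[C:7]([CH:4]=[CH2:2])=[CH2:3].O=C1C=CC(=O)[CH:9]=[C:8]1Cl>>O=C1C=CC(=O)[C@@H:9]2[CH2:3][C:7](Cl)=[CH:4][CH2:2][C@:8]12Cl`. Two bonds form, C2-C8 and C3-C9. C8-C9 drops to a single bond. C2-C4 and C7-C3 drop to single bonds as well, and C4-C7 rises to a double bond.

Now the atoms at the new bonds. C2 and C3 are the two methylene ends of the diene. C8 bears a chlorine and C9 bears a hydrogen, so the two new bonds are different as drawn. The molecule that holds them, `O=C1C=CC(=O)C(Cl)=C1`, stays in all five members.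

What varies is the group on C7. C7 is an inner carbon of the diene, bonded to C3 and C4. C3 is bonded directly to that carbon. C2 is bonded to C4, and C4 to C7. In each product the group stands on the new double bond between C7 and C4.

I sort the members by the atom attached to C7. Three have a halogen there: chloro `C=CC(=C)Cl`, fluoro `C=CC(=C)F` and bromo `C=CC(=C)Br`. Two have a carbon there: methyl `C=CC(=C)C` and trifluoromethyl `C=CC(=C)C(F)(F)F`.

Two questions stand open. How high is each barrier? Which other quantity changes from member to member along with it?

Barriers now. Barriers are counted from the separated molecules; unless something else is named they are given in electronic energy, in the gas phase, at ωB97M-V/def2-TZVP//B3LYP-D3(BJ)/def2-SVP. I set chloro and methyl side by side: the barrier in electronic energy above the separated molecules at ωB97M-V/def2-TZVP//B3LYP-D3(BJ)/def2-SVP in the gas phase for the chloro member, 14.8 kcal/mol, is higher than that for the methyl member, 13.5 kcal/mol. The trifluoromethyl group comes next, with a barrier of 14.3 kcal/mol in electronic energy above the separated molecules at ωB97M-V/def2-TZVP//B3LYP-D3(BJ)/def2-SVP in the gas phase for the trifluoromethyl member. I pair the remaining two: the barrier in electronic energy above the separated molecules at ωB97M-V/def2-TZVP//B3LYP-D3(BJ)/def2-SVP in the gas phase for the fluoro member, 15.9 kcal/mol, is higher than that for the bromo member, 14.6 kcal/mol. Across the series I note a range of 2.4 kcal/mol between the lowest and the highest value of the barrier in electronic energy above the separated molecules at ωB97M-V/def2-TZVP//B3LYP-D3(BJ)/def2-SVP in the gas phase in the series.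

I take one other quantity at a time. The reaction energy goes down here. In rising order of the reaction energy in electronic energy between the separate, relaxed molecules of the two sides at ωB97M-V/def2-TZVP//B3LYP-D3(BJ)/def2-SVP in the gas phase: the trifluoromethyl member, -48.2 kcal/mol; the methyl member, -46.6 kcal/mol, and the bromo member, -46.4 kcal/mol, and the chloro member, -46.2 kcal/mol, about the same; the fluoro member, -45.1 kcal/mol.

Then a length. I pick the bond that closes at the chlorine-bearing carbon. In rising order of the length of C2-C8 at the transition state: the trifluoromethyl member, 2.35 Å; the bromo member, 2.39 Å, and the chloro member, 2.40 Å, and the fluoro member, 2.42 Å, and the methyl member, 2.42 Å, about the same.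

Now the bond orders. By bond order is meant the Wiberg bond order in the IAO basis, at B3LYP-D3(BJ)/def2-SVP. Where on the path does the saddle point stand? The transition state is early in all five members. How far have the new bonds come? The two forming bonds have made 36% of their change in bond order on average at the transition state of the chloro member, and the two forming bonds have made 35% of their change in bond order on average at the transition state of the trifluoromethyl member.

Which of the two new bonds has come further? C3-C9 is further along than C2-C8 at the transition state of the chloro member, and C3-C9 is further along than C2-C8 at the transition state of the methyl member. I check the other two halogens. C3-C9 is further along than C2-C8 at the transition state of the bromo member, and at the transition state of the fluoro member, C2-C8 is less advanced than C3-C9. For the trifluoromethyl group I stay with the distances: C2-C8 at the transition state of the trifluoromethyl member, 2.35 Å, is longer than C3-C9, 2.12 Å.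

One question remains. How evenly do the bonds change? I read a synchronicity of 0.73 at the transition state of the chloro member and a synchronicity of 0.74 at the transition state of the methyl member. Then come a synchronicity of 0.73 at the transition state of the fluoro member and a synchronicity of 0.75 at the transition state of the bromo member. There remains a synchronicity of 0.80 at the transition state of the trifluoromethyl member.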